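`F[C:2]F.CCC(=O)[C:7](C)=[CH2:5]>>CCC(=O)[C@:7]1(C)[C:2](F)(F)[CH2:5]1`

`F[C:2]F.COC(=O)C[C:7](C)=[CH2:5]>>COC(=O)C[C@:7]1(C)[C:2](F)(F)[CH2:5]1`

Taken from left to right as drawn, each of the two reactions is an addition of a singlet carbene to an alkene (cyclopropanation).

Both reactions share the same carbene on the left-hand side: a lone carbon, C2, carrying two fluorine atoms. Both also have an alkene as the other partner, with the double bond C5-C7. C5 is a bare methylene end, and C7 carries a methyl group and one other group. On the right-hand side of each reaction stands one molecule with a three-membered ring. Its ring atoms are C2, C5 and C7, and C2 keeps both fluorine atoms. The right-hand side has two bonds that the left-hand side lacks: C2-C5 and C2-C7. The C5-C7 double bond drops to a single bond, and no link between two atoms is gone. The one group that is changed is the other group on C7, and it sits on C7 on both sides of each reaction, directly on an atom whose bonds change. In the propanoyl member, the carbonyl carbon of the propanoyl group is bonded straight to C7. In the (methoxycarbonyl)methyl member, a methylene carbon stands between C7 and the ester carbonyl carbon.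

Lower means further towards the negative; at 1.0 kcal/mol or less apart, two reaction energies are too close to call; reactants and products keep their gas-phase structures, and the solvent model is applied to these in a single-point calculation; the four reaction energies are electronic energies, computed at B3LYP-D3(BJ)/def2-SVP; a reaction energy is, for both members, the difference between the separate, relaxed molecules of the two sides, left-hand side subtracted from right-hand side.

In the gas phase the propanoyl member shows a reaction energy of -54.2 kcal/mol, the (methoxycarbonyl)methyl member one of -56.4 kcal/mol: the (methoxycarbonyl)methyl member is lower in reaction energy by 2.2 kcal/mol.

The propanoyl member's reaction energy in a conductor-like polarizable continuum model of toluene amounts to -54.1 kcal/mol, the (methoxycarbonyl)methyl member's to -56.4 kcal/mol, so that the (methoxycarbonyl)methyl member lies 2.3 kcal/mol lower.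

On paper, the (methoxycarbonyl)methyl member's reaction forwards and the propanoyl member's backwards add up to an exchange, whose energy is the (methoxycarbonyl)methyl member's reaction energy less the propanoyl member's.

Putting the conductor-like model of toluene in place of the gas phase shifts the propanoyl member's reaction energy by +0.1 kcal/mol and the (methoxycarbonyl)methyl member's by 0.0 kcal/mol; with its sign, the difference is -2.2 kcal/mol before and -2.3 kcal/mol after the change, 0.1 kcal/mol apart.

In this class, where 108 pairs of 79 reactions are counted, a reaction energy shifts by 0.3 kcal/mol in the median, a difference by 0.1 kcal/mol (sizes only); eight in ten differences change by 0.3 kcal/mol at most; of 67 pairs with a lower member in the gas phase, that member is still the lower in the conductor-like model of toluene in 66, the other one in none, and the call is too close in 1; this pair was itself counted for the class.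

For a pair of the class that was not counted, no correction is applied: the difference in the gas phase is taken over in the conductor-like model of toluene, and eight times out of ten that misses by 0.3 kcal/mol or less; the ranking is kept in 66 of 67 ranked pairs; one reaction energy alone shifts by 0.3 kcal/mol in the median, at least double the 0.1 kcal/mol of a difference; agreement between the two settings is counted; the accuracy of the continuum model is a separate matter.

This pair's own difference changes by 0.1 kcal/mol between the two settings, within the rule's 0.3 kcal/mol; the ranking is the same both times: the (methoxycarbonyl)methyl member lies lower in the gas phase and in the conductor-like model of toluene.

How often such an estimate holds was counted on some computed cases of the class; for further cases it may hold less often.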